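`C[CH:1]=[CH2:6].N=[C:4]=[O:2]`

Propene carries a methyl group on C1 of its double bond, and isocyanic acid carries a hydrogen on the nitrogen attached to C4: `C[CH:1]=[CH2:6].N=[C:4]=[O:2]>>[H]/N=[C:4]1/[O:2][CH:1](C)[CH2:6]1`. What changes in this step is this: a carbon-carbon bond forms, a carbon-oxygen bond forms, a carbon-carbon double bond becomes a single bond and a carbon-oxygen double bond becomes a single bond; the class of this step holds steps that start from two molecules, taken from a public data set and computed anew, that share one pattern of such changes with it. Membership goes by the changing bonds and by which of them share an atom, not by what else the molecules bear; the largest member has 10 non-hydrogen atoms.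

Start with the alkene, `[CH2:6]=[CH:1]C`. Its C1 bears the methyl group and one hydrogen, and its other end, C6, is a methylene end with two hydrogens. The second molecule, `N=[C:4]=[O:2]`, is a chain of three heavy atoms with C4 in the middle: C4 has a double bond to O2 on one side and a double bond to the nitrogen on the other, and it carries no hydrogen. O2 is a terminal oxygen with nothing else on it. Each molecule brings two reacting atoms to the step. C6 joins C4 as C6-C4 forms, and C1 joins O2 as C1-O2 forms. C1-C6 drops to a single bond, and C4-O2 drops to a single bond. The product, `[H]/N=[C:4]1\[CH2:6][CH:1](C)[O:2]1`, has a new four-membered ring of one oxygen and three carbons. In it C1 bears O2, C6, the methyl group and one hydrogen, C6 is a ring methylene between C1 and C4, and C4 bears the nitrogen outside the ring by a double bond.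

The geometries come from B3LYP-D3(BJ)/def2-SVP; the barriers, electronic energies in the gas phase, count from the separated molecules. Between B3LYP/def2-SVP and B3LYP-D3(BJ)/def2-SVP this step's barrier moves by -4.1 kcal/mol: from 51.9 kcal/mol to 47.8 kcal/mol. That move has a median of -5.7 kcal/mol in its class (193 steps computed alike) and runs from -7.1 kcal/mol to -4.8 kcal/mol in eight of ten: this step lies over the upper end of that span. The barrier at B3LYP-D3(BJ)/def2-SVP of a next step computed alike is estimated by its barrier at B3LYP/def2-SVP with the class's median added, give or take 1.4 kcal/mol: it held in eight of ten or more of these steps. With nothing added this step's barrier at B3LYP/def2-SVP lies 4.1 kcal/mol from the one at B3LYP-D3(BJ)/def2-SVP; the class's median brings it to 46.2 kcal/mol, which is 1.6 kcal/mol off: outside the allowance. The 193 steps counted include this step.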